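`CC(C)(C)[CH:1]=[N+:8]=[N-:7].CO[C:3]#[CH:6]>>CO[C:3]1=[CH:6][C@H:1](C(C)(C)C)[N:8]=[N:7]1`

`COC(=O)[CH:1]=[N+:8]=[N-:7].CO[C:3]#[CH:6]>>COC(=O)[C@H:1]1[N:8]=[N:7][C:3](OC)=[CH:6]1`

Each of the two reactions drawn here, read from left to right, is a 1,3-dipolar cycloaddition of a diazo compound to an alkyne.

The tert-butyl member and the methoxycarbonyl member share one alkyne and one diazo unit. The alkyne carries a methoxy group on C3 and a hydrogen on C6. In the diazo unit, C1 bears a hydrogen and is double-bonded to N8, which carries the formal positive charge, and N8 is double-bonded to the terminal N7, which carries the formal negative charge. Two bonds form in each reaction: C1-C6 joins the diazo carbon to the alkyne carbon bearing hydrogen, and N7-C3 joins the terminal nitrogen to the alkyne carbon bearing the methoxy group. C1-N8 drops to a single bond, and C6-C3 drops to a double bond. No bond breaks. The one change lies in the group on C1, an atom that gains a bond: in the tert-butyl member C1 is attached to a carbon carrying three methyl groups, and in the methoxycarbonyl member to the carbonyl carbon of a methyl ester. Each product is a ring of five atoms, C1, N8, N7, C3 and C6, with a nitrogen-nitrogen double bond and a carbon-carbon double bond. Its C1 is a saturated ring carbon holding a hydrogen and the varied group, and C3 holds the methoxy group.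

The numbers compared are barriers at B3LYP-D3(BJ)/def2-SVP in the gas phase; at 1.0 kcal/mol or less a gap counts as too close to call; the two barriers have the same kind of zero: the separated molecules; the geometries come from B3LYP-D3(BJ)/def2-SVP for both kinds of energy, the harmonic frequencies from the same level; to get the zero-point-corrected energy, the harmonic vibrations' zero-point energy is added to the electronic energy.

In electronic energy the calculation gives 10.8 kcal/mol for the tert-butyl member and 15.7 kcal/mol for the methoxycarbonyl member; the tert-butyl member's is the lower by 4.9 kcal/mol.

For the tert-butyl member the barrier in the zero-point-corrected energy is 11.9 kcal/mol, for the methoxycarbonyl member it is 16.5 kcal/mol: the tert-butyl member has the lower barrier, by 4.6 kcal/mol.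

Going from electronic energy to the zero-point-corrected energy, the barrier of the tert-butyl member moves by +1.1 kcal/mol, that of the methoxycarbonyl member by +0.8 kcal/mol; taken as the methoxycarbonyl member's barrier less the tert-butyl member's, the gap is +4.9 kcal/mol in electronic energy and +4.6 kcal/mol in the zero-point-corrected energy, a move of 0.3 kcal/mol.

Over 327 counted pairs, made of 313 reactions of this class, a gap moves by 0.2 kcal/mol in the median where a barrier moves by 1.1 kcal/mol (sizes alone), and by 0.3 kcal/mol or less in eight pairs of ten; the order that is called in electronic energy, in 226 pairs, stands in the zero-point-corrected energy in 219, is turned round in none and is too close to call in 7; this pair is among those counted.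

With a further pair of the class in view, take the gap in electronic energy as the estimate of the gap in the zero-point-corrected energy, usually to within 0.3 kcal/mol; a single barrier is another matter: its median move, 1.1 kcal/mol, is at least twice the gap's, 0.2 kcal/mol; these numbers are on the change of the kind of energy alone, not on how true the harmonic treatment is.

With 0.3 kcal/mol, the move of this pair's gap lies within the allowance of 0.3 kcal/mol; the order of the two holds, with the tert-butyl member the lower in electronic energy as in the zero-point-corrected energy.

How often such an estimate holds was counted on some computed cases of the class; for further cases it may hold less often.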